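The nitrone `C/[N+:9]([O-:4])=[CH:5]/c1cccc(Cl)c1` has a methyl group on N9, which carries the formal positive charge, while O4, bonded to N9 alone, carries the formal negative charge. C5, double-bonded to N9, bears one hydrogen and a phenyl ring whose chlorine stands meta to C5. C5 and O4 are thus the two ends of a three-atom unit with N9 at its centre. In the alkyne `C[C:7]#[C:1]C=O`, C7 bears a methyl group and C1 an aldehyde group, so each end of the triple bond C1-C7 carries a carbon substituent. The step as drawn is `C/[N+:9]([O-:4])=[CH:5]/c1cccc(Cl)c1.C[C:7]#[C:1]C=O>>C[N:9]1[O:4][C:7](C)=[C:1](C=O)[C@@H:5]1c1cccc(Cl)c1`. The step drawn here, read from left to right, is a 1,3-dipolar cycloaddition of a nitrone to an alkyne. Two bonds form: C5-C1 joins the aryl-bearing carbon of the nitrone to the aldehyde-bearing carbon of the alkyne, and O4-C7 joins the oxygen to the methyl-bearing carbon. The product `C[C:7]1=[C:1](C=O)[C@H:5](c2cccc(Cl)c2)[N:9](C)[O:4]1` holds a five-membered ring with one nitrogen and one oxygen, and it carries no formal charges. In the drawing, C5-N9 drops to a single bond, C1-C7 drops to a double bond, and N9-O4 stands as a single bond on both sides. The methyl group on C7 and the aldehyde group on C1 sit at the two ends of the ring double bond, and C5 is drawn as a stereocentre next to N9. The energies and bond orders on the path need two conventions. Throughout, energies are given in electronic energy at B3LYP-D3(BJ)/def2-SVP in the gas phase and a barrier is counted from the complex of the two partners, unless something else is named. Likewise, by bond order is meant the Wiberg bond order in the IAO basis, by charge the IAO charge. The pairs to watch on the climb are C5 with C1 and O4 with C7: the point at 25% of the stretch of the path in which the bonds change has an electronic energy at B3LYP-D3(BJ)/def2-SVP in the gas phase of 17.9 kcal/mol above the complex of the two partners, with 2.45 Å for C5-C1 (bond order 0.15), 2.05 Å for O4-C7 (0.28). Where on the path does the transition state lie? 36% of the stretch of the path in which the bonds change lies before the transition state. How high does the path climb to that point? The calculation gives a barrier that comes to 19.7 kcal/mol in electronic energy above the complex of the two partners at B3LYP-D3(BJ)/def2-SVP in the gas phase. Beside it stands a barrier that comes to 19.7 kcal/mol in electronic energy above the complex of the two partners at ωB97M-V/def2-TZVP//B3LYP-D3(BJ)/def2-SVP in the gas phase. How far has bond formation come at the transition state? At the transition state the two forming bonds stand, on average, at 33% of their change in bond order; under 40% counts as early and over 60% as late, so it is early; the per cent of the stretch measures something else, the place on the way. Along the path the bonds change in one stage. C5-C1 and O4-C7 are again the bonds to look at: the point at 99% of the stretch of the path in which the bonds change has an electronic energy at B3LYP-D3(BJ)/def2-SVP in the gas phase of 24.6 kcal/mol below the complex of the two partners, with 1.54 Å for C5-C1 (bond order 0.94), 1.38 Å for O4-C7 (1.04). The point at 99% of that stretch is not the path's end: its energy stands 15.9 kcal/mol above the minimum at the product end of the path. The calculation assigns the step a reaction energy that comes to -40.5 kcal/mol in electronic energy between the minima at the two ends of the path at B3LYP-D3(BJ)/def2-SVP in the gas phase.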